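Look at the drawn structure before anything else. The reactant is `CC(C/C=C/N)C(=O)O`, and with labels it is `C[CH:2](C/[CH:4]=[CH:3]/N)[C:9](=O)O`. C2 carries a methyl group, a hydrogen, the carboxyl carbon C9 and a methylene group. That methylene group links C2 to C4. C4 is doubly bonded to C3, and C3 bears the amino group. The product is `C[CH:2]1C[CH:4]1[CH:3](N)[C:9](=O)O`. What has to happen? C2-C4 forms, so a three-membered ring of C2, the methylene carbon and C4 closes. C9-C3 forms, and C2-C9 breaks, so the carboxyl group moves from C2 to the carbon that bears the amino group. C3-C4 drops to a single bond. The reacting atoms C2, C4, C3 and C9 make up a ring of four atoms at the transition state.

What would you say from the structures alone? A forecaster who saw no number reasoned that the carboxyl group should migrate more easily than a plain alkyl group, because its carbonyl could bridge both ends. It reasoned further that the bridging and the closing of the small ring would still cost a great deal of bond reorganisation, so the barrier should be high. The forecaster thought that the loss of C2-C9 would be the weakest event and should come before C9-C3 closes. The forecaster pictured the two new bonds closing only once the old bond was stretched, so that the path would run in two stages through one saddle point. It expected the saddle point itself to be central.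

Now walk along the path with me. Two conventions come first. For the energies, barriers are counted from the minimum at the reactant end of the path; unless something else is named they are given in electronic energy, in the gas phase, at B3LYP-D3(BJ)/def2-SVP. For the bonds, bond orders are Wiberg bond orders in the IAO basis and charges are IAO charges.

Where do the four atoms stand near the start of the stretch? Keep your eye on the distance between the carboxyl carbon and C3: at 3% of the stretch of the path in which the bonds change the electronic energy at B3LYP-D3(BJ)/def2-SVP in the gas phase is 36.9 kcal/mol above the minimum at the reactant end of the path, with C2-C4 at 2.26 Å (bond order 0.01), C9-C3 at 2.18 Å (0.12), C2-C9 at 1.59 Å (0.92).

How high is the top? The calculation finds a barrier of 94.9 kcal/mol in electronic energy above the minimum at the reactant end of the path at B3LYP-D3(BJ)/def2-SVP in the gas phase. A second level on the same geometry yields a barrier of 90.9 kcal/mol in electronic energy above the minimum at the reactant end of the path at ωB97M-V/def2-TZVP//B3LYP-D3(BJ)/def2-SVP in the gas phase. On the height, then, the blind forecast of 50.0 kcal/mol for the barrier in electronic energy above the minimum at the reactant end of the path at B3LYP-D3(BJ)/def2-SVP in the gas phase was 44.9 kcal/mol too low.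

Where on the path does that top sit? The transition state lies at 52% of the stretch of the path in which the bonds change. The blind forecast that the transition state would be central holds: judged by how far the bond changes have come, the transition state is central.

Which bond moves when? You can follow each bond by the place at which it has come midway. C9-C3 reaches half of its change at 36% of the stretch of the path in which the bonds change. For the old bond to the carboxyl carbon, C2-C9 reaches half of its change at 58% of that stretch. Concerning the sequence of these two, the blind forecast that C2-C9 would change before C9-C3 along the path does not hold: along the path C2-C9 lags behind C9-C3. And the ring-closing bond? C2-C4 reaches half of its change at 61% of the stretch of the path in which the bonds change, and along the path C2-C4 lags behind C9-C3.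

Does the path pause anywhere between these events? As to its shape, the blind forecast that the path would run in two stages does not hold: the path runs in one stage.

Finally, look beyond the top, on the product side, and ask what remains of the old bond from C2 to the carboxyl carbon and how close C2 and C4 have come: at 77% of the stretch of the path in which the bonds change the electronic energy at B3LYP-D3(BJ)/def2-SVP in the gas phase is 70.3 kcal/mol above the minimum at the reactant end of the path, with C2-C4 at 1.81 Å (bond order 0.71), C9-C3 at 1.52 Å (0.91), C2-C9 at 2.10 Å (0.19).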